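The bonds that have to be made and broken carry their atom labels in `CC[N+:2](=[CH2:8])[O-:9].N#CC[N:6]=[CH2:1]>>CC[N:2]1[CH2:8][N:6](CC#N)[CH2:1][O:9]1`. The step drawn here, read from left to right, is a 1,3-dipolar cycloaddition of a nitrone to an imine. The nitrone `CC[N+:2](=[CH2:8])[O-:9]` has an ethyl group on N2, which holds the formal positive charge; N2 is doubly bonded to the methylene carbon C8 and singly bonded to O9, which holds the formal negative charge. The imine `N#CC[N:6]=[CH2:1]` has its methylene carbon C1 doubly bonded to N6, and N6 bears a cyanomethyl group. Two bonds link the molecules: C8-N6 forms, joining the carbon end of the nitrone to the nitrogen of the imine, and O9-C1 forms, joining the oxygen of the nitrone to the carbon of the imine. In the same step C8-N2 drops to a single bond and N6-C1 drops to a single bond. At the saddle point the reacting atoms form a ring of five atoms in the exo arrangement: the cyanomethyl group on N6 points away from N2, the middle atom of the dipole. The product holds a five-membered ring without formal charges, in which C8 bears N2 and N6, and C1 bears N6 and O9. Measured from the separated molecules, the two barriers share one level, B3LYP-D3(BJ)/def2-SVP, which also gave geometries and harmonic frequencies; each gas counts as ideal, 1 atm, 298.15 K; in this class two molecules meet at the saddle point. Zero-point energy, thermal enthalpy and entropy all change on the way up; the first two changes, and minus the temperature times the third, make the electronic barrier a free energy of activation. +14.5 kcal/mol: that is the correction of this step, whose barrier is 6.9 kcal/mol in electronic energy and 21.4 kcal/mol in free energy. By itself the entropy term is +13.4 kcal/mol: two molecules that moved freely are one unit at the saddle point, and that motion is now vibration. Counted over 64 of the class's steps, the correction has a median of +15.0 kcal/mol; the middle four fifths reach from +14.4 kcal/mol to +15.8 kcal/mol; the step told here lies inside that range. To estimate a further step of this class, add 15.0 kcal/mol to its electronic barrier and expect to be within 0.8 kcal/mol, as for at least four in five counted steps. Checked on this step itself: 21.9 kcal/mol from the rule, 21.4 kcal/mol from the calculation, a distance of 0.5 kcal/mol, inside the margin.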